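I read the drawing first. The diene is `[CH2:6]=[CH:7]/[CH:1]=[CH:8]/C(F)(F)F` and the quinone is `O=C1C=CC(=O)[C:4](Br)=[CH:2]1`. C4 carries the bromine. C2 sits next to it and carries a hydrogen. C8 carries the trifluoromethyl group, and C6 is the methylene end of the diene. I write the step as drawn: `FC(F)(F)/[CH:8]=[CH:1]/[CH:7]=[CH2:6].O=C1C=CC(=O)[CH:2]=[C:4]1Br>>O=C1C=CC(=O)[C@H:2]2[CH2:6][CH:7]=[CH:1][C@H:8](C(F)(F)F)[C@@:4]12Br`. Two bonds form, C6-C2 and C8-C4. C7-C1 rises to a double bond, and C6-C7, C1-C8 and C2-C4 drop to single bonds. The new ring has six atoms.

Now the one change. The other diene is `[CH2:6]=[CH:7]/[CH:1]=[CH:8]/C`, with a methyl group on C8. The quinone stays as it is. The varied group stands right on an atom that gains a bond.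

From the structures alone, one would expect the quinone to be a strongly electron-poor partner. Such a partner should pair best with an electron-rich diene. The forecaster reasoned that a methyl group on C8 would push density into that carbon. The forecaster reasoned that a trifluoromethyl group would pull density out of the diene and weaken the match. The forecaster expected the methyl member to have the lower barrier, and it guessed a size for the gap.

For the energies, the setting, unless another is named: electronic energy, ωB97M-V/def2-TZVP//B3LYP-D3(BJ)/def2-SVP, the gas phase; a barrier is measured from the separated molecules. The members are compared by their exo transition states, and the endo ones are left out. On the order of the two barriers, the blind forecast that the methyl member would have the lower barrier holds: the barrier in electronic energy above the separated molecules at ωB97M-V/def2-TZVP//B3LYP-D3(BJ)/def2-SVP in the gas phase for the methyl member, 14.5 kcal/mol, is lower than that for the trifluoromethyl member, 20.0 kcal/mol. The blind forecast of 4.0 kcal/mol for the gap by which the methyl member would lie below the other, both barriers taken in electronic energy above the separated molecules at ωB97M-V/def2-TZVP//B3LYP-D3(BJ)/def2-SVP in the gas phase, came out 1.5 kcal/mol too small, which counts as a hit. In the calculation, the barrier in electronic energy above the separated molecules at ωB97M-V/def2-TZVP//B3LYP-D3(BJ)/def2-SVP in the gas phase of the trifluoromethyl member lies 5.5 kcal/mol above that of the methyl member.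

Now the transition states. The group sits on C8, and I take C8-C4 now. C8-C4 at the transition state of the trifluoromethyl member, 2.46 Å, is shorter than that bond at the transition state of the methyl member, 2.69 Å. Then comes C6-C2, at the methylene end. C6-C2 at the transition state of the methyl member, 1.98 Å, is shorter than that bond at the transition state of the trifluoromethyl member, 2.06 Å.

I need a scale for how far a bond has changed: the bond orders are of Wiberg's kind, in the IAO basis, at B3LYP-D3(BJ)/def2-SVP. I look at each member on its own. At the transition state of the trifluoromethyl member, C8-C4 is less advanced than C6-C2. At the transition state of the methyl member, C8-C4 is less advanced than C6-C2. I turn to the two forming bonds as a pair. The mean share of their change in bond order that the two forming bonds have made at the transition state of the methyl member, 35%, and that at the transition state of the trifluoromethyl member, 37%, are about the same. How evenly do they change? The synchronicity at the transition state of the trifluoromethyl member, 0.75, is larger than that at the transition state of the methyl member, 0.55. Where on the path do these points stand? The transition state is early in both members. And where does the step end? The reaction energy in electronic energy between the separate, relaxed molecules of the two sides at ωB97M-V/def2-TZVP//B3LYP-D3(BJ)/def2-SVP in the gas phase for the trifluoromethyl member, -41.8 kcal/mol, is higher than that for the methyl member, -43.2 kcal/mol.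

And the C8-C4 distance at the transition state, set beside the barrier?

In this pair the lower barrier in electronic energy above the separated molecules at ωB97M-V/def2-TZVP//B3LYP-D3(BJ)/def2-SVP in the gas phase goes with the longer C8-C4 distance at the transition state.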